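`CC/[CH:9]=[CH:8]/[CH:5]=[CH2:6].CO/[CH:1]=[CH:4]/C#N`

An ethyl group sits on C9, one end of the chain C9, C8, C5, C6, and the other end, C6, is a bare methylene end. In the second molecule a methoxy group sits on C1 and a cyano group on C4, the two carbons of one double bond. The step as drawn is `CC/[CH:9]=[CH:8]/[CH:5]=[CH2:6].CO/[CH:1]=[CH:4]/C#N>>CC[C@@H:9]1[CH:8]=[CH:5][CH2:6][C@@H:4](C#N)[C@@H:1]1OC`.

As drawn, from left to right, this step is a Diels-Alder reaction.

What changes? Two bonds form, C6-C4 and C9-C1, and they close a six-membered ring. C5-C8 rises to a double bond, while C6-C5, C8-C9 and C4-C1 each drop to a single bond.

What should this cost? From these structures one would expect the cyano group to help the reaction and the methoxy group on the same double bond to hold it back. The forecaster reasoned that the ethyl group at C9 should also cost energy. It concluded that the barrier should stand above that of a simple unsubstituted pair. The forecaster reasoned that turning two pi bonds into two sigma bonds should make the step exothermic, and that substituents should change this only slightly.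

How high is the climb? At the transition state the reacting atoms form a ring of six atoms, on the exo path. Energies are given in electronic energy at ωB97M-V/def2-TZVP//B3LYP-D3(BJ)/def2-SVP in the gas phase and a barrier is counted from the separated molecules, unless something else is named. The calculation gives a barrier that comes to 26.1 kcal/mol in electronic energy above the separated molecules at ωB97M-V/def2-TZVP//B3LYP-D3(BJ)/def2-SVP in the gas phase. The blind forecast of 20.5 kcal/mol for the barrier in electronic energy above the separated molecules at ωB97M-V/def2-TZVP//B3LYP-D3(BJ)/def2-SVP in the gas phase was 5.6 kcal/mol too low.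

What does the kind of energy do to that figure? Zero-point energy brings a barrier that comes to 27.5 kcal/mol in electronic energy with zero-point energy above the separated molecules at ωB97M-V/def2-TZVP//B3LYP-D3(BJ)/def2-SVP in the gas phase. Next comes enthalpy, with a barrier that comes to 26.8 kcal/mol in enthalpy above the separated molecules at ωB97M-V/def2-TZVP//B3LYP-D3(BJ)/def2-SVP in the gas phase. Free energy then gives a barrier that comes to 40.7 kcal/mol in free energy (harmonic, 1 atm) above the separated molecules at ωB97M-V/def2-TZVP//B3LYP-D3(BJ)/def2-SVP in the gas phase. The treatment of low modes after Grimme places each vibration's entropy between that of a harmonic oscillator and that of a free rotor, the softer the vibration the closer to the rotor, while zero-point energy and enthalpy stay harmonic. This treatment leads to a barrier that comes to 41.4 kcal/mol in free energy (low modes after Grimme, 1 atm) above the separated molecules at ωB97M-V/def2-TZVP//B3LYP-D3(BJ)/def2-SVP in the gas phase. The other standard state brings a barrier that comes to 38.8 kcal/mol in free energy (harmonic, 1 M) above the separated molecules at ωB97M-V/def2-TZVP//B3LYP-D3(BJ)/def2-SVP in the gas phase. With both changes the calculation has a barrier that comes to 39.5 kcal/mol in free energy (low modes after Grimme, 1 M) above the separated molecules at ωB97M-V/def2-TZVP//B3LYP-D3(BJ)/def2-SVP in the gas phase.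

What do other levels give on the same geometries? The barrier in electronic energy above the separated molecules in the gas phase, always with the saddle point and the minima on both sides as optimised at B3LYP-D3(BJ)/def2-SVP, comes to 20.4 kcal/mol at B3LYP-D3(BJ)/def2-SVP, 24.0 kcal/mol at B3LYP-D3(BJ)/def2-TZVP, 21.1 kcal/mol at PBE0-D3(BJ)/def2-TZVP, 25.6 kcal/mol at ωB97X-D/6-311+G(d,p) and 26.1 kcal/mol at ωB97M-V/def2-TZVP. From B3LYP-D3(BJ)/def2-SVP to B3LYP-D3(BJ)/def2-TZVP//B3LYP-D3(BJ)/def2-SVP the barrier, counted from the separated molecules, rises by 3.6 kcal/mol; both barriers are in electronic energy in the gas phase. From B3LYP-D3(BJ)/def2-SVP to PBE0-D3(BJ)/def2-TZVP//B3LYP-D3(BJ)/def2-SVP the barrier, counted from the separated molecules, moves by 0.7 kcal/mol: the two values count as about the same; both barriers are in electronic energy in the gas phase. From B3LYP-D3(BJ)/def2-SVP to ωB97X-D/6-311+G(d,p)//B3LYP-D3(BJ)/def2-SVP the barrier, counted from the separated molecules, rises by 5.2 kcal/mol; both barriers are in electronic energy in the gas phase.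

Solvent comes last. At B3LYP-D3(BJ)/def2-SVP, in electronic energy, a conductor-like polarizable continuum model of acetonitrile in place of the gas phase raises the barrier, counted from the separated molecules, by 1.4 kcal/mol. At B3LYP-D3(BJ)/def2-SVP, in electronic energy, the SMD (solvation model based on density) continuum model of acetonitrile in place of the gas phase raises the barrier, counted from the separated molecules, by 1.4 kcal/mol. Then come two more shifts. At B3LYP-D3(BJ)/def2-SVP, in electronic energy, a conductor-like polarizable continuum model of toluene in place of the gas phase moves the barrier, counted from the separated molecules, by 0.8 kcal/mol: the two values count as about the same. At B3LYP-D3(BJ)/def2-SVP, in electronic energy, the SMD (solvation model based on density) continuum model of toluene in place of the gas phase raises the barrier, counted from the separated molecules, by 1.4 kcal/mol.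

Where does the step lead? The path ends with a reaction energy of -30.6 kcal/mol in electronic energy between the minima at the two ends of the path at ωB97M-V/def2-TZVP//B3LYP-D3(BJ)/def2-SVP in the gas phase. The geometry's own level has a reaction energy of -25.3 kcal/mol in electronic energy between the minima at the two ends of the path at B3LYP-D3(BJ)/def2-SVP in the gas phase. The calculation also gives a reaction energy of -39.9 kcal/mol in electronic energy between the separate, relaxed molecules of the two sides at ωB97M-V/def2-TZVP//B3LYP-D3(BJ)/def2-SVP in the gas phase. The blind forecast of -35.0 kcal/mol for the reaction energy in electronic energy between the separate, relaxed molecules of the two sides at ωB97M-V/def2-TZVP//B3LYP-D3(BJ)/def2-SVP in the gas phase was 4.9 kcal/mol too high.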